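`O=[C:10]1[C@H:9]2[CH:3]=[C:5](C(F)(F)F)[C@@H:4]([O:6]1)[CH:2]=[C:8]2c1ccccn1>>O=[C:10]=[O:6].FC(F)(F)[c:5]1[cH:3][cH:9][c:8](-c2ccccn2)[cH:2][cH:4]1`

`O=[N+]([O-])c1ccc([C:8]2=[CH:2][C@@H:4]3[C:5](C(F)(F)F)=[CH:3][C@H:9]2[C:10](=O)[O:6]3)cc1>>O=[C:10]=[O:6].O=[N+]([O-])c1ccc(-[c:8]2[cH:9][cH:3][c:5](C(F)(F)F)[cH:4][cH:2]2)cc1`

The two reactions shown share their class: either one, taken from left to right as drawn, is a retro-Diels-Alder loss of carbon dioxide from the bicyclic adduct of a 2-pyrone and an alkyne.

The single change between the two reactions is the group on C8: a pyridine ring, bound through the carbon next to its ring nitrogen, in the 2-pyridyl member, and a phenyl ring with a nitro group para to its point of attachment in the 4-nitrophenyl member. The left-hand side of each reaction is one molecule, a bicyclic adduct whose six-membered carbocycle carries a two-atom bridge. The carbocycle runs C9, C3, C5, C4, C2, C8, with C3-C5 and C8-C2 drawn double; C10 and O6 form the ester bridge between C9 and C4, and C10 also bears a carbonyl oxygen. The right-hand side holds two molecules: carbon dioxide, made up of C10, O6 and the carbonyl oxygen, and a biaryl whose new benzene ring consists of the six carbocycle atoms. The same bonds change in both members. C9-C10 and C4-O6 break. O6-C10 rises to a double bond. C9-C3, C9-C8, C5-C4 and C4-C2 gain double-bond character. C3-C5 and C8-C2, drawn double on the left-hand side, are bonds of the benzene ring on the right-hand side. On the left-hand side the varied group stands on C8, an atom of C9-C8 and C8-C2, next to C9 of the breaking C9-C10 and two bonds from C4 by way of C2. On the right-hand side it stands on C8 of the benzene ring, para to C5 and its trifluoromethyl group.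

The four numbers rest on the structures optimised at B3LYP-D3(BJ)/def2-SVP; either member's reaction energy is a difference between the separate, relaxed molecules of the two sides: right-hand side less left-hand side; the four reaction energies are electronic energies, computed for the gas phase; lower means further towards the negative; at 1.0 kcal/mol or less apart, two reaction energies are too close to call. For the reaction energy at B3LYP/def2-SVP the calculation returns -51.7 kcal/mol for the 2-pyridyl member and -53.0 kcal/mol for the 4-nitrophenyl member; the 4-nitrophenyl member's reaction energy is the lower of the two, by 1.3 kcal/mol. Taken at B3LYP-D3(BJ)/def2-SVP, the reaction energy is -46.1 kcal/mol in the 2-pyridyl member's case and -47.2 kcal/mol in the 4-nitrophenyl member's; the difference comes to 1.1 kcal/mol, and the lower value belongs to the 4-nitrophenyl member. The difference, the 4-nitrophenyl member's reaction energy less the 2-pyridyl member's, is itself a reaction energy: that of a formal exchange, the 4-nitrophenyl member's reaction run forwards and the 2-pyridyl member's run backwards. The shifts from B3LYP/def2-SVP to B3LYP-D3(BJ)/def2-SVP are +5.6 kcal/mol (the 2-pyridyl member) and +5.8 kcal/mol (the 4-nitrophenyl member); with its sign, the difference is -1.3 kcal/mol before and -1.1 kcal/mol after the change, 0.2 kcal/mol apart. Within the class (326 counted pairs from 245 reactions), a reaction energy shifts by 5.8 kcal/mol in the median, a difference by 0.2 kcal/mol (sizes only); eight in ten differences change by 0.4 kcal/mol at most; a lower member is named at B3LYP/def2-SVP in 248 pairs; at B3LYP-D3(BJ)/def2-SVP that member stays lower in 236, gives way in none, and the call is too close in 12; this pair is part of that count. For a pair of the class that was not counted, take the difference at B3LYP-D3(BJ)/def2-SVP to be its value at B3LYP/def2-SVP: within 0.4 kcal/mol of that value eight times out of ten; the ranking is kept in 236 of 248 ranked pairs; the 0.2 kcal/mol of a difference compares with 5.8 kcal/mol for a reaction energy on its own: at least double; the counts compare one setting with the other and give no verdict on either level. Held against that rule, this pair's difference changes by 0.2 kcal/mol, within the rule's 0.4 kcal/mol; at B3LYP/def2-SVP as at B3LYP-D3(BJ)/def2-SVP, the lower reaction energy belongs to the 4-nitrophenyl member.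

How often such an estimate holds was counted on some computed cases of the class; for further cases it may hold less often.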